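The bonds to make and break are named by the labels of `C/[C:1](=[N:6]/O)[C:9](=[O:5])[NH:4]C>>C[C:1]([N:6](O)[NH:4]C)=[C:9]=[O:5]`: N4-N6 is to be made, N4-C9 is to be broken. A nitrogen-nitrogen bond forms, a carbon-nitrogen bond breaks, a carbon-carbon single bond becomes a double bond and a carbon-nitrogen double bond becomes a single bond: this pattern the step shares with the other members of its class, steps that start from one molecule, all from a public data set, all recomputed at one level. Of a structure only the changing bonds, and which of them have an atom in common, decide on membership; 9 non-hydrogen atoms is the largest member's size. The reactant is an oxime and an amide in one open chain. C1 is the oxime carbon: it bears a methyl group, a double bond to N6 and a single bond to C9. N6 bears a hydroxyl group. C9 is the amide carbon, double-bonded to O5 and single-bonded to N4, and N4 bears a methyl group and one hydrogen. N4 and N6 are unbonded in the reactant, with C9 and C1 between them in a chain of four atoms. At the saddle point these four atoms, N4, C9, C1 and N6, form a ring, and O5 lies outside it. N4-N6 forms, N4-C9 breaks, C9-C1 rises to a double bond and C1-N6 drops to a single bond. The product is a ketene with a new nitrogen-nitrogen bond. C9 now bears O5 and C1, each by a double bond. C1 bears its methyl group and N6, now by a single bond. N6 keeps its hydroxyl group, and N4, with its methyl group and hydrogen, is bonded to N6 in place of C9. In this class one molecule passes through the saddle point; level, geometries and harmonic frequencies: B3LYP-D3(BJ)/def2-SVP; an ideal gas, 298.15 K, 1 atm; barriers count from the minimum at the reactant end of the path. To the electronic barrier are added the changes in zero-point energy and thermal enthalpy and the entropy term, which is minus the temperature times the change in entropy. This step has an electronic barrier of 81.2 kcal/mol; in free energy it stands at 79.7 kcal/mol: a correction of -1.5 kcal/mol. The class is counted over 56 steps: their median correction is -1.5 kcal/mol, and four in five of them fall between -2.5 kcal/mol and -0.6 kcal/mol; the step told here lies inside that range. An estimate for a further step of the class: its electronic barrier with 1.5 kcal/mol taken off, give or take 1.0 kcal/mol; at least four counted steps in five bear that out. Here: 81.2 kcal/mol less 1.5 kcal/mol leaves 79.7 kcal/mol, against 79.7 kcal/mol computed: 0.0 kcal/mol apart, inside the margin.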